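`c1ccc([C@H:6]([F:3])[CH2:8][SiH3:5])nc1>>[F:3][SiH3:5].c1ccc([CH:6]=[CH2:8])nc1`

`c1cc([C@@H:6]([F:3])[CH2:8][SiH3:5])ccn1>>[F:3][SiH3:5].c1cc([CH:6]=[CH2:8])ccn1`

As drawn, from left to right, either reaction is a four-centre beta-elimination of a 2-substituted ethylsilane.

Both the 2-pyridyl member and the 4-pyridyl member are built on the same two-carbon chain. C6 bears F3, one hydrogen and a pyridyl ring; C8 is a methylene carbon bonded to C6 and to the silicon atom Si5 of a silyl group. The same bonds change in both reactions: Si5-F3 forms, Si5-C8 breaks, and C6-F3 breaks. C8-C6, a single bond in the reactant, rises to a double bond. The one change from member to member lies in the group on C6, an atom that loses a bond. In each member this group is a pyridyl ring joined to C6 through a ring carbon. In the 2-pyridyl member, that ring carbon stands next to the ring nitrogen; in the 4-pyridyl member, it stands opposite the ring nitrogen. The nitrogen thus lies further off from the reacting atoms in both members, and no ring bond is among those that form or break. Each reaction gives fluorosilane and a vinylpyridine, whose vinyl group consists of C6 and C8 and stays on the ring carbon that carried the chain.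

Each structure is optimised at B3LYP-D3(BJ)/def2-SVP, and the harmonic frequencies are computed on it at the same level; at 1.0 kcal/mol or less a gap counts as too close to call; the zero of both barriers is the reactant at its lowest located minimum; the level and the medium stay the same throughout: B3LYP-D3(BJ)/def2-SVP, in the gas phase; for the free energies every molecule counts as an ideal gas at 1 atm and 298.15 K. In electronic energy the calculation gives 34.8 kcal/mol for the 2-pyridyl member and 33.5 kcal/mol for the 4-pyridyl member: the 4-pyridyl member has the lower barrier, by 1.3 kcal/mol. For the 2-pyridyl member the barrier in free energy is 32.8 kcal/mol, for the 4-pyridyl member it is 32.3 kcal/mol; at 0.5 kcal/mol apart the two are too close to call. The 2-pyridyl member's barrier moves by -2.0 kcal/mol from electronic energy to free energy, the 4-pyridyl member's by -1.2 kcal/mol: the gap (the 4-pyridyl member's barrier less the 2-pyridyl member's) goes from -1.3 kcal/mol to -0.5 kcal/mol and so moves by 0.8 kcal/mol. Taking the counted pairs of the class together, 174 pairs of 131 reactions, a gap moves by 0.6 kcal/mol in the median where a barrier moves by 1.3 kcal/mol (sizes alone), and by 1.2 kcal/mol or less in eight pairs of ten; of the 141 pairs whose gap is called in electronic energy, the order in free energy is the same in 125, the reverse in none and too close to call in 16; the count takes in this pair too. With a further pair of the class in view, the gap in free energy is estimated as the gap in electronic energy, plus or minus 1.2 kcal/mol in eight cases of ten; a single barrier is another matter: its median move, 1.3 kcal/mol, is at least twice the gap's, 0.6 kcal/mol; these numbers leave aside how near the harmonic treatment comes to the truth. For this pair the gap's move is 0.8 kcal/mol: within the 1.2 kcal/mol that covers eight cases of ten; and the order that is called in electronic energy cannot be called in free energy.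

How often such an estimate holds was counted on some computed cases of the class; for further cases it may hold less often.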